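`C1CC1/[CH:7]=[CH:4]/[CH:1]=[CH:9]/COC[CH:5]=[CH2:8]`

A cyclopropyl group sits on C7, one end of a conjugated chain of four carbons, C7, C4, C1 and C9, whose double bonds are C4-C7 and C9-C1, both drawn with the E geometry. The other end, C9, bears a methylene group, and from there an ether oxygen and a second methylene group lead to C5. C5 is joined by a double bond to the terminal carbon C8, which carries only hydrogen. The step as drawn is `C1CC1/[CH:7]=[CH:4]/[CH:1]=[CH:9]/COC[CH:5]=[CH2:8]>>C1CC1[C@@H:7]1[CH2:8][C@H:5]2COC[C@@H:9]2[CH:1]=[CH:4]1`. The step drawn here, read from left to right, is an intramolecular Diels-Alder reaction. Two bonds form in it, C9-C5 and C7-C8. C4-C7, C9-C1 and C5-C8 each drop to a single bond, and C1-C4 rises to a double bond. C1 and C4, the two inner carbons of the chain, gain no new partner and carry the one double bond of the new ring. The product holds a six-membered all-carbon ring fused to a five-membered ring that contains the ether oxygen, and the cyclopropyl group stands on the six-membered ring. The ring with the oxygen needs C9-C5 alone; the all-carbon ring needs both new bonds. C7, C5 and C9 are drawn as stereocentres in the product.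

The setting, unless another is named: electronic energy, B3LYP-D3(BJ)/def2-SVP, the gas phase, with a barrier measured from the minimum at the reactant end of the path. The bond orders are of Wiberg's kind, in the IAO basis. The atoms to watch are C9 and C5 on one side, C7 and C8 on the other: at 1% of the stretch of the path in which the bonds change, the electronic energy at B3LYP-D3(BJ)/def2-SVP in the gas phase is 8.9 kcal/mol above the minimum at the reactant end of the path, with C9-C5 at 2.61 Å (bond order 0.06), C7-C8 at 2.79 Å (0.05). Where does the transition state lie? The transition state is reached at 47% of the stretch of the path in which the bonds change. How high does it stand? The climb comes out as a barrier of 18.3 kcal/mol at B3LYP-D3(BJ)/def2-SVP in the gas phase, in electronic energy, above the minimum at the reactant end of the path. Beside it stands a barrier of 22.3 kcal/mol at ωB97M-V/def2-TZVP//B3LYP-D3(BJ)/def2-SVP in the gas phase, in electronic energy, above the minimum at the reactant end of the path. How far have the two forming bonds come at that point? At the transition state the two forming bonds stand, on average, at 37% of their change in bond order; under 40% counts as early and over 60% as late, so it is early; the per cent of the stretch measures something else, the place on the way. The path runs in one stage. The two rings meet at C9-C5, and at the transition state the ring fusion is trans. Then the bonds to read again are C9-C5 and C7-C8: at 75% of the stretch of the path in which the bonds change, the electronic energy at B3LYP-D3(BJ)/def2-SVP in the gas phase is 3.2 kcal/mol above the minimum at the reactant end of the path, with C9-C5 at 1.81 Å (bond order 0.79), C7-C8 at 2.02 Å (0.76). The path goes on beyond the point at 75% of that stretch: the energy there is still 37.6 kcal/mol above the minimum at the product end of the path. The whole step carries a -34.4 kcal/mol reaction energy at B3LYP-D3(BJ)/def2-SVP in the gas phase, in electronic energy, between the minima at the two ends of the path.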